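The bonds that have to be made and broken can be read from the labels of the reaction as drawn, `C=[C:3](/[N:6]=[N:9]/C)[C:2](C)=O>>C=[C:3]=[N:6][N:9](C)[C:2](C)=O`: C2-N9 forms and C2-C3 breaks. A class means here the same pattern of bonds that form, break or change their order, between the same elements; its members are steps of two public data sets, computed anew. The reactant is an open chain with no ring in it. C3 is its branching carbon and carries three substituents: a terminal methylene group joined by a double bond, the nitrogen N6 joined by a single bond, and the carbonyl carbon C2 joined by a single bond. C2 belongs to an acetyl group, and beside C3 it bears a methyl group and a doubly bonded oxygen atom. N6 is joined to N9 by a double bond and bears nothing beyond C3 and N9. N9 carries a methyl group as its one other substituent. The reacting atoms thus form a connected chain, C2, C3, N6, N9, with C2 and N9 at its two ends and no bond between them in the reactant. The acetyl group is the unit that changes its place: its carbon C2 leaves C3 and becomes attached to N9, while its methyl group and oxygen atom stay on C2. Two other bonds change their order in the same step. C3-N6 rises to a double bond, and N6-N9 drops to a single bond. At the saddle point the reacting atoms C2, C3, N6 and N9 form a ring of four atoms. The product is a ketenimine with C2-N9 as its new bond: C3 now bears two double bonds, to the methylene carbon and to N6, and N9 bears three single bonds, to N6, its methyl group and the acetyl carbon C2. Geometries from B3LYP-D3(BJ)/def2-SVP; on them electronic energies in the gas phase, barriers from the minimum at the reactant end of the path. At M06-2X/def2-TZVP this step's barrier is 50.2 kcal/mol, at ωB97M-V/def2-TZVP 50.0 kcal/mol: a move by -0.2 kcal/mol. The class's own record, 30 steps computed alike: a median move of -0.2 kcal/mol, eight of ten from -0.7 kcal/mol to +0.5 kcal/mol: this step lies inside that span. Between M06-2X/def2-TZVP and ωB97M-V/def2-TZVP the class's median move is small, -0.2 kcal/mol: on a next step of this class computed alike it is the allowance that counts: 0.7 kcal/mol around the barrier at M06-2X/def2-TZVP with the median added, as in eight of ten or more of these steps. For this step the sum is 50.0 kcal/mol and the barrier at ωB97M-V/def2-TZVP 50.0 kcal/mol: 0.0 kcal/mol apart, within the allowance; with nothing added the two barriers lie 0.2 kcal/mol apart; this step is itself among the 30 steps counted.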